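`C[N-:5][N+:7]#[C:6]c1c(F)c(F)c(F)c(F)c1F.[CH2:4]=[O:2]`

Five atoms, N5, N7, C6, O2 and C4, make up the ring in which the bonds change, and a sceptic begins by checking that claim against the drawing. The step as drawn is `C[N-:5][N+:7]#[C:6]c1c(F)c(F)c(F)c(F)c1F.[CH2:4]=[O:2]>>C[N:5]1[N:7]=[C:6](c2c(F)c(F)c(F)c(F)c2F)[O:2][CH2:4]1`. On the left, N5 carries the methyl group and a formal negative charge, and it is bonded to N7, which carries a formal positive charge. N7 is triply bonded to C6, and C6 carries the pentafluorophenyl ring. The other partner is a single carbonyl group with two hydrogens on C4: C4 is doubly bonded to O2. Now walk round the ring on the right, atom by atom: N5 to N7, N7 to C6, C6 to O2, O2 to C4, C4 back to N5. The walk closes, so the count of five stands. Two bonds form, C6-O2 and N5-C4, and neither exists on the left. C6-N7 is drawn triple on the left and double on the right, and O2-C4 is drawn double on the left and single on the right. The methyl group stays on N5, the pentafluorophenyl ring stays on C6, and the formal charges of N5 and N7 are gone on the right.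

The step drawn here, read from left to right, is a 1,3-dipolar cycloaddition of a nitrile imine to a carbonyl group.

That much comes from the drawing alone; the energies and distances have to come from the calculation, and their terms need fixing. Unless something else is named, barriers are counted from the complex of the two partners and given in electronic energy, in the gas phase, at B3LYP-D3(BJ)/def2-SVP. By bond order is meant the Wiberg bond order in the IAO basis, by charge the IAO charge.

Where on the path does the transition state lie? The transition state is reached at 45% of the stretch of the path in which the bonds change. What, exactly, stands at that point between C6 and O2, and between N5 and C4? 45% into the stretch of the path in which the bonds change, the electronic energy at B3LYP-D3(BJ)/def2-SVP in the gas phase stands at 8.5 kcal/mol above the complex of the two partners; C6-O2 is 2.18 Å long (bond order 0.20), N5-C4 is 2.09 Å long (0.35). How high is the barrier, counted properly? The climb comes out as an 8.5 kcal/mol barrier at B3LYP-D3(BJ)/def2-SVP in the gas phase, in electronic energy, above the complex of the two partners. Beside it stands a 9.0 kcal/mol barrier at ωB97M-V/def2-TZVP//B3LYP-D3(BJ)/def2-SVP in the gas phase, in electronic energy, above the complex of the two partners. How far have the bond changes come at the transition state? Judged by how far the bond changes have come at the transition state, 26% on average (under 40% early, over 60% late), the transition state is early; the per cent of the stretch says where it lies on the way, which is another measure. The path runs in one stage.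

What do C6-O2 and N5-C4 look like further along the path? 74% into the stretch of the path in which the bonds change, the electronic energy at B3LYP-D3(BJ)/def2-SVP in the gas phase stands at 5.0 kcal/mol below the complex of the two partners; C6-O2 is 1.82 Å long (bond order 0.61), N5-C4 is 1.76 Å long (0.74). From the point at 74% of that stretch the energy has 41.7 kcal/mol yet to fall to the minimum at the product end of the path. The calculation gives a reaction energy of -46.7 kcal/mol at B3LYP-D3(BJ)/def2-SVP in the gas phase, in electronic energy, between the minima at the two ends of the path.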